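`C/[CH:8]=[CH:6]\[CH2:7][O:5]/[CH:3]=[CH:1]/F`

Six atoms carry all the change in this step, and at the saddle point they close into a ring of six, which the calculation finds in a boat shape: C1, C3, O5, C7, C6 and C8. The starting material is `C/[CH:8]=[CH:6]\[CH2:7][O:5]/[CH:3]=[CH:1]/F`, an open chain in which the oxygen O5 links a fluorine-bearing vinyl group to a butenyl group. The fluorine stands on C1 and the methyl group on C8, the two ends of the chain of reacting atoms.

Read off the drawings, the changes are these. C1-C8 forms. O5-C7 breaks. C3-O5 rises to a double bond, which turns the ether oxygen into the oxygen of an aldehyde. C7-C6 rises to a double bond, and that gives a vinyl group with a free methylene end. C1-C3 drops to a single bond, and C6-C8 drops to a single bond. What comes out is `C[C@H:8]([CH:6]=[CH2:7])[C@H:1](F)[CH:3]=[O:5]`, with fluorine and methyl on neighbouring carbon atoms, both of them now stereocentres.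

The saddle point and the minima on both sides were optimised at B3LYP-D3(BJ)/def2-SVP in the gas phase; each of the other levels is a single point on those geometries. As a working convention, unless something else is named, an energy here is an electronic energy at B3LYP-D3(BJ)/def2-SVP in the gas phase, and a barrier is counted from the reactant at its lowest located minimum. A chemist who picks a barrier out of a paper gets a barrier at some level. How far does the number for this one saddle point differ when the level is changed? Which way does each change go?

The shifts come before the barriers, beginning with a change of basis set alone. For the Pople-type basis, in electronic energy in the gas phase, the change from B3LYP-D3(BJ)/def2-SVP to B3LYP-D3(BJ)/6-31G(d)//B3LYP-D3(BJ)/def2-SVP lowers the barrier, counted from the reactant at its lowest located minimum, by 1.3 kcal/mol. For the triple-zeta basis, in electronic energy in the gas phase, the change from B3LYP-D3(BJ)/def2-SVP to B3LYP-D3(BJ)/def2-TZVP//B3LYP-D3(BJ)/def2-SVP lowers the barrier, counted from the reactant at its lowest located minimum, by 1.4 kcal/mol. Next come the levels with other functionals. With the basis kept as it was, in electronic energy in the gas phase, the change from B3LYP-D3(BJ)/def2-SVP to PBE0-D3(BJ)/def2-SVP//B3LYP-D3(BJ)/def2-SVP raises the barrier, counted from the reactant at its lowest located minimum, by 3.9 kcal/mol. Then, in electronic energy in the gas phase, the change from B3LYP-D3(BJ)/def2-SVP to M06-2X/6-311+G(d,p)//B3LYP-D3(BJ)/def2-SVP raises the barrier, counted from the reactant at its lowest located minimum, by 6.9 kcal/mol. For the remaining level, in electronic energy in the gas phase, the change from B3LYP-D3(BJ)/def2-SVP to ωB97X-D/6-311+G(d,p)//B3LYP-D3(BJ)/def2-SVP raises the barrier, counted from the reactant at its lowest located minimum, by 5.3 kcal/mol.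

How high, then, is the climb to this boat-shaped ring at each level? On the geometries optimised at B3LYP-D3(BJ)/def2-SVP, the saddle point's and those of the minima on both sides, the barrier in electronic energy above the reactant at its lowest located minimum in the gas phase comes to 28.4 kcal/mol at B3LYP-D3(BJ)/def2-SVP, 27.0 kcal/mol at B3LYP-D3(BJ)/6-31G(d), 27.0 kcal/mol at B3LYP-D3(BJ)/def2-TZVP, 35.3 kcal/mol at M06-2X/6-311+G(d,p), 32.3 kcal/mol at PBE0-D3(BJ)/def2-SVP and 33.7 kcal/mol at ωB97X-D/6-311+G(d,p).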